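`[CH3:7][OH:5].COc1cccc(C[CH:4]=[O:8])c1>>[CH2:7]=[O:5].COc1cccc(C[CH2:4][OH:8])c1`

`[CH3:7][OH:5].FC[CH:4]=[O:8]>>[CH2:7]=[O:5].FC[CH2:4][OH:8]`

The two reactions drawn here belong to one class: read from left to right, each is an uncatalysed transfer of two hydrogens from an alcohol to a carbonyl group.

Same in both: the hydrogen source is methanol, `[CH3:7][OH:5]`, with O5 on C7, H5 on O5 and H7 on C7. The receiving end is the same too: an aldehyde group, with C4 double-bonded to O8 and carrying one hydrogen of its own, and with C4 joined to a methylene carbon. Two bonds form and two break, alike in the 3-methoxyphenyl member and the fluoro member. H7 passes from carbon to carbon: H7-C7 breaks and H7-C4 forms. H5 passes from oxygen to oxygen: O5-H5 breaks and H5-O8 forms. C7-O5 rises to a double bond, and C4-O8 drops to a single bond.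

The one change is the group on that methylene carbon, which stands next to C4 and itself gains or loses no bond. In the 3-methoxyphenyl member, `COc1cccc(CC=O)c1`, that group is a benzene ring with a methoxy group meta to the chain. In the fluoro member, `O=CCF`, it is a single fluorine atom. Both reactions give formaldehyde, `C=O`. The aldehyde becomes a primary alcohol: `COc1cccc(CCO)c1` in the 3-methoxyphenyl member, `OCCF` in the fluoro member.

At 1.0 kcal/mol or less a gap counts as too close to call; both kinds of energy are computed on one set of geometries, optimised at B3LYP-D3(BJ)/def2-SVP, with the harmonic frequencies from there; the numbers compared are barriers at B3LYP-D3(BJ)/def2-SVP in the gas phase; for either member a barrier is the height above the separated molecules; the free energies are for 298.15 K, each molecule taken as an ideal gas at 1 atm; from two separated molecules a barrier in free energy also counts the free motion that is lost when the two move as one at the saddle point, which the electronic energy leaves out.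

The 3-methoxyphenyl member's barrier stands at 21.3 kcal/mol and the fluoro member's at 19.6 kcal/mol in electronic energy, a gap of 1.7 kcal/mol with the fluoro member as the lower.

The 3-methoxyphenyl member comes to a barrier of 31.0 kcal/mol in free energy, the fluoro member to one of 29.4 kcal/mol; between the two lies a gap of 1.6 kcal/mol, the fluoro member being the lower.

The change from electronic energy to free energy moves the 3-methoxyphenyl member's barrier by +9.7 kcal/mol and the fluoro member's by +9.8 kcal/mol; the gap, the fluoro member's barrier less the 3-methoxyphenyl member's, goes from -1.7 kcal/mol to -1.6 kcal/mol: a move of 0.1 kcal/mol.

For the 251 pairs counted in this class, which 227 reactions make up, the sizes of the moves have these medians: 9.8 kcal/mol for a barrier, 0.5 kcal/mol for a gap; for eight of ten gaps the move is 0.9 kcal/mol or less; counted over the 135 pairs whose gap is called in electronic energy: the same order in free energy in 109, the other order in none, too close to call in 26; the count takes in this pair too.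

Turning to a further pair of the class, what the gap is in electronic energy serves as the estimate in free energy, and eight of ten stay within 0.9 kcal/mol of that; against a gap's 0.5 kcal/mol, a barrier's own median move is 9.8 kcal/mol: twice as much or more; how true the harmonic treatment is lies outside these numbers.

Here the gap moves by 0.1 kcal/mol, which is within the allowance of 0.9 kcal/mol; the order of the two holds, with the fluoro member the lower in electronic energy as in free energy.

How often such an estimate holds was counted on some computed cases of the class; for further cases it may hold less often.

On the same geometries the more reliable ωB97M-V/def2-TZVP gives electronic barriers of 30.0 kcal/mol for the 3-methoxyphenyl member and 29.0 kcal/mol for the fluoro member.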